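In `Fc1ccc([C:4]#[N+:6][CH2-:2])cc1.CC(=O)[C:7]#[CH:8]>>CC(=O)[C:7]1=[CH:8][C:4](c2ccc(F)cc2)=[N:6][CH2:2]1` the bonds to be made are C4-C8 and C2-C7, and each of them runs between the two starting molecules. No bond breaks outright, no atom leaves either molecule, and every atom of both ends up in the one product. The molecule `[CH2-:2][N+:6]#[C:4]c1ccc(F)cc1` supplies the chain of C4, N6 and C2: C4 is joined to N6 by a triple bond, N6 carries a formal positive charge, and C2 carries a formal negative charge. C4 bears a para-fluorophenyl group, attached through a ring carbon, and it has no hydrogen. C2 is a methylene end with two hydrogens and no other substituent. The molecule `[CH:8]#[C:7]C(C)=O` supplies the pair C7 and C8, joined by a triple bond. C7 bears an acetyl group, so a carbonyl carbon stands directly on the alkyne, and C8 is the terminal alkyne carbon with its one hydrogen. As drawn, from left to right, this step is a 1,3-dipolar cycloaddition of a nitrile ylide to an alkyne.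

The labels fix the pairing: C4 meets C8, and C2 meets C7. The carbon that bears the aromatic ring thus bonds to the alkyne carbon that bears hydrogen, and the methylene end bonds to the alkyne carbon that bears the acetyl group. The product `CC(=O)[C:7]1=[CH:8][C:4](c2ccc(F)cc2)=[N:6][CH2:2]1` is a five-membered ring with one nitrogen among its atoms. Going round it, the atoms run C2, N6, C4, C8, C7 and back to C2. In this ring C8-C7 drops to a double bond, with C8 still holding its hydrogen and C7 still holding the acetyl group. The carbon-nitrogen bond of the ylide, drawn triple in the reactant, is drawn double in the product, and the fluorophenyl group stays on C4. N6 stays bonded to C2, and C2, with its two hydrogens, now stands between N6 and C7. The formal charges on N6 and C2 are gone, for the product is drawn neutral. The acetyl group and the fluorine both stay outside the ring, and neither the carbonyl group nor the fluorine-bearing carbon takes part in a new bond.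

A bond's progress is the share made of its change in Wiberg bond order from end to end of the path; the energies, electronic, in the gas phase, at B3LYP-D3(BJ)/def2-SVP, count from the complex of the two partners. The barrier comes to 4.7 kcal/mol, the reaction energy to -91.9 kcal/mol. The saddle point has C4-C8 at 2.35 Å (bond order 0.23) and C2-C7 at 2.78 Å (bond order 0.10). 15%: so far, on the mean, the two forming bonds have come at the saddle point; over 46 steps of the class, computed alike, the median is 16%, and the middle eight tenths run from 14% to 20%: this step lies at the lower edge of that span. Up to a reaction energy of -91.5 kcal/mol, their median, these steps make up the more downhill half, with saddle points at a median of 16%; the other half at 17%: in this class the two halves do not part clearly; this step is of the more downhill half. From class to class: of the 87 classes computed alike, the third whose median reaction energies are the most downhill (-107.9 kcal/mol to -31.5 kcal/mol) has its classes' saddle points at a median of 27%, the middle third 39%, the third at the uphill end (-9.5 kcal/mol to +39.7 kcal/mol) 51%; this step's class, at -91.5 kcal/mol, is of the first third; for related steps textbooks know this direction, the more downhill the earlier the saddle point, as the Hammond postulate.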